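`c1c(nc(C)c(N(C[CH:8]=[CH2:5])C(c2ccc(cc2)CNS(=O)(c2ccc(cc2)N2CCN(CC2)C)=O)=O)[c:3]1)C`

What does it cost to join C3 to C8? The step as drawn is `c1c(nc(C)c(N(C[CH:8]=[CH2:5])C(c2ccc(cc2)CNS(=O)(c2ccc(cc2)N2CCN(CC2)C)=O)=O)[c:3]1)C>>c1c(ccc(c1)S(NCc1ccc(C(N2C[C@H:8]([CH2:5])[c:3]3c2c(nc(c3)C)C)=O)cc1)(=O)=O)N1CCN(CC1)C`. In kind, the step is an attack of an aryl radical on an allyl group that makes a five-membered ring. In the reactant, C3 is the pyridine ring carbon that carries the unpaired electron. One ring carbon bonded to C3 bears the amide nitrogen. That nitrogen also holds a benzoyl group, with a sulfonamide side chain para to the carbonyl, and the allyl group, whose methylene is bonded to C8 and whose terminal carbon is C5. C8-C3 forms as the new bond, and C5-C8 becomes a single bond. In the product, C8 is a ring carbon bearing C5, which carries the unpaired electron as a methylene end.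

How far apart do C8 and C3 stand at the saddle point? And how much has C5-C8 lengthened there? C5-C8 is a double bond as drawn, with C5-C8 measuring 1.32 Å at the path's start. Next to it stand a C5-C8 distance of 1.35 Å in the transition state and a C8-C3 distance of 2.27 Å in the transition state. Then come a C8-C3 distance of 1.52 Å at the path's product end and a C5-C8 distance of 1.48 Å at the product end of the path.

What remains is the height of the step. For the energies, barriers count from the starting minimum, as gas-phase electronic energy. A neural network potential named OrbMol v2 supplied both energies and geometries. This step has a 4.1 kcal/mol barrier. And where does the step finish? Its balance is a -31.4 kcal/mol reaction energy, from one end of the path to the other. The path started from a single starting conformer. The potential mimics ωB97M-V/def2-TZVPD.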